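You have `N/[C:9]([C:1](O)=[O:8])=[CH:5]\O>>N[C:9]1=[C:1](O)[O:8][CH:5]1O` in front of you: which bonds have to be made and broken among C5, O8, C1 and C9? A class here gathers steps in which the same bonds change; in this step a carbon-oxygen bond forms, a carbon-carbon single bond becomes a double bond, a carbon-carbon double bond becomes a single bond and a carbon-oxygen double bond becomes a single bond; its fellow members are steps that start from one molecule, from a public data set, recomputed here. For the class it counts which bonds change and which of them share an atom, nothing else in the molecule; no member has more than 9 non-hydrogen atoms.

What is the reactant? It is an open chain of three carbons, C1, C9 and C5, with no ring anywhere. C1 is the carbon of a carboxylic acid group: it carries a hydroxyl group and the double bond to O8, and it is joined to C9. C9 carries an amino group and stands in a double bond to C5. C5 carries one hydrogen and a hydroxyl group. Now the changes. C5-O8 forms, between the carbon at one end of the chain and the oxygen of the acid group at the other. Nothing breaks outright: C9-C5 drops to a single bond, C1-C9 rises to a double bond, and C1-O8 drops to a single bond. At the saddle point the reacting atoms form a ring of four atoms.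

And the product? It is a four-membered ring with O8 as its one oxygen and a double bond between C1 and C9 inside the ring. C1 now bears the ring oxygen and its hydroxyl group, C9 the amino group, and C5 the ring oxygen, a hydrogen and a hydroxyl group.

Geometries from B3LYP-D3(BJ)/def2-SVP; on them electronic energies in the gas phase, barriers from the minimum at the reactant end of the path. The barrier of this step: 53.6 kcal/mol at M06-2X/def2-TZVP; 52.0 kcal/mol at ωB97M-V/def2-TZVP; the move, -1.6 kcal/mol. Among the 123 steps of its class computed alike the median move is -2.5 kcal/mol; between -3.0 kcal/mol and -2.0 kcal/mol lie eight of ten: this step lies over the upper end of that span. For a next step computed alike expect the barrier at ωB97M-V/def2-TZVP within 0.5 kcal/mol of its barrier at M06-2X/def2-TZVP plus the class's median: eight of ten or more of the counted steps lay inside. For this step the sum of 53.6 kcal/mol and the median is 51.1 kcal/mol; the barrier at ωB97M-V/def2-TZVP is 52.0 kcal/mol, 0.9 kcal/mol away, outside the allowance; without the median the distance is 1.6 kcal/mol. This step belongs to the 123 steps counted.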